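Three bonds have to be made or broken in `O=[C:5]([NH2:9])[C@H:6]1CN1>>C1N[CH2:6]1.O=[C:5]=[NH:9]`: C6-H9, N9-H9 and C5-C6. Its class: steps of two public data sets, computed anew, in which bonds between the same elements form, break and change their order in the same pattern.

What is the starting molecule? `O=[C:5]([NH2:9])[C@H:6]1CN1` is a primary amide carried on an aziridine ring. The ring holds three atoms: C6, a methylene carbon and a nitrogen that bears one hydrogen. C6 is a stereocentre, and its other two substituents are one hydrogen and the amide carbon C5. C5 bears the carbonyl oxygen and N9. N9 bears two hydrogens, and H9 is one of them.

Which atoms react? They are C5, C6, N9 and H9. As drawn, they lie along a chain of three bonds: C6 to C5, C5 to N9, N9 to H9. H9 starts on N9 and ends on C6, the atom at the far end of this chain. At the saddle point the reacting atoms form a ring of four atoms.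

What becomes of the skeleton? C5-C6 breaks, and this bond is the sole link between the ring and the amide group, so the molecule parts into two molecules. N9-H9 breaks as well, and N9 keeps its other hydrogen.

What is new in the products? One is aziridine, `C1N[CH2:6]1`, with the new bond C6-H9: C6 now bears two hydrogens and is no stereocentre. The other is isocyanic acid, `O=[C:5]=[NH:9]`, in which N9-C5 rises to a double bond, so that C5 bears two double bonds, one to oxygen and one to N9.

What stays as it was? The methylene carbon and the ring nitrogen keep their substituents, the three-membered ring stays closed, and every species as drawn is neutral.

Barriers from the minimum at the reactant end of the path, in electronic energy, in the gas phase, on geometries optimised at B3LYP-D3(BJ)/def2-SVP.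

At B3LYP/def2-SVP this step's barrier is 87.3 kcal/mol, at B3LYP-D3(BJ)/def2-SVP 87.5 kcal/mol: a move by +0.2 kcal/mol. Among the 175 steps of its class computed alike the median move is 0.0 kcal/mol; between -0.5 kcal/mol and +0.6 kcal/mol lie eight of ten: this step lies inside that span. A small median move, 0.0 kcal/mol: what counts on a next step of this class computed alike is the allowance, 0.6 kcal/mol around the barrier at B3LYP/def2-SVP with the median added: it held in eight of ten or more of these steps. This step's own sum, 87.3 kcal/mol, misses its barrier at B3LYP-D3(BJ)/def2-SVP by 0.2 kcal/mol: within the allowance; taken as it is, the barrier at B3LYP/def2-SVP misses that at B3LYP-D3(BJ)/def2-SVP by 0.2 kcal/mol; this step is one of the 175 steps counted.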